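Both paths start from the same two molecules, the imine `C/[N:6]=[CH:2]/C` and isocyanic acid, `N=[C:5]=[O:8]`, and both join them up in the same way. The imine nitrogen N6 bonds to the central carbon C5 of the acid, and the imine carbon C2 bonds to the acid's oxygen O8. N6-C5 forms and C2-O8 forms in the same step. C5-O8 drops to a single bond, and C2-N6 drops to a single bond. What comes out is a four-membered ring of C5, O8, C2 and N6, with a methyl group on N6, a methyl group on C2, and a nitrogen carrying one hydrogen outside the ring, double-bonded to C5.

Written out in full, path 1 is `C/[N:6]=[CH:2]/C.N=[C:5]=[O:8]>>[H]/N=[C:5]1/[O:8][CH:2](C)[N:6]1C` and path 2 is `C/[N:6]=[CH:2]/C.N=[C:5]=[O:8]>>[H]/N=[C:5]1\[O:8][CH:2](C)[N:6]1C`. The same four bonds change on both, and the fork lies in the product. Path 1 ends in `[H]/N=[C:5]1/[O:8][CH:2](C)[N:6]1C` and path 2 ends in `[H]/N=[C:5]1\[O:8][CH:2](C)[N:6]1C`, two drawings that differ only in where the hydrogen lies across the double bond from the outer nitrogen to C5. That leaves a chemist with a short list of questions. How far have the two new bonds come at each transition state? How high is the barrier on each path? Does the placing of one hydrogen outside the ring show up in the ring bonds at all?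

The bond orders are of Wiberg's kind, in the IAO basis, at B3LYP-D3(BJ)/def2-SVP.

Path 1 comes first. The reacting atoms form a ring of four atoms at its transition state, and the optimised structure has lengths of 1.51 Å for N6-C5 and 2.12 Å for C2-O8 at the transition state of path 1. In terms of bond order, N6-C5 has made 78% of its change in bond order, and C2-O8 has made 32% of its change in bond order.

Now path 2, which has the same ring of four reacting atoms at its transition state. Here the optimised structure has lengths of 1.45 Å for N6-C5 and 2.10 Å for C2-O8 at the transition state of path 2. Again in terms of bond order, N6-C5 has made 85% of its change in bond order, and C2-O8 has made 37% of its change in bond order.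

Next comes the question of height. Energies are given in electronic energy at ωB97M-V/def2-TZVP//B3LYP-D3(BJ)/def2-SVP in the gas phase, unless something else is named, and a barrier is counted from the complex of the two partners. Setting the two paths side by side, going from path 1 to path 2 lowers the barrier in electronic energy above the complex of the two partners at ωB97M-V/def2-TZVP//B3LYP-D3(BJ)/def2-SVP in the gas phase by 5.4 kcal/mol, from 52.9 kcal/mol to 47.5 kcal/mol. Path 2 is favoured over path 1, of the paths computed.

What separates the two transition states? Start with the pair of new bonds on each path, and ask which has come further. N6-C5 is further along than C2-O8 at the transition state of path 1, and at the transition state of path 2, N6-C5 is further along than C2-O8.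

How do the two paths compare at the nitrogen-carbon contact? In the calculation, N6-C5 at the transition state of path 2, 1.45 Å, is shorter than that bond at the transition state of path 1, 1.51 Å. In bond order, the share of its change in bond order that N6-C5 has made at the transition state of path 2, 85%, is larger than that at the transition state of path 1, 78%.

And at the oxygen-carbon contact? For this one, C2-O8 at the transition state of path 1, 2.12 Å, and that bond at the transition state of path 2, 2.10 Å, are about the same.

Where does each transition state stand along its own path? The transition state of path 1 is central, and the transition state of path 2 is late.

What about the two ends of each path, with the ring closed? The calculation has the reaction energy in electronic energy between the minima at the two ends of the path at ωB97M-V/def2-TZVP//B3LYP-D3(BJ)/def2-SVP in the gas phase on path 1, 12.4 kcal/mol, is higher than that on path 2, 10.2 kcal/mol.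

One last look: the method that produced the structures has barriers of its own. Path 1 has a 53.8 kcal/mol barrier in electronic energy above the complex of the two partners at B3LYP-D3(BJ)/def2-SVP in the gas phase on path 1. Path 2 has a 47.7 kcal/mol barrier in electronic energy above the complex of the two partners at B3LYP-D3(BJ)/def2-SVP in the gas phase on path 2.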